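`c1ccc(-c2cccc[c:4]2[CH2:3][N:6]([C@H:5]2CCNC2)[C:7]([CH3:1])=[O:2])cc1`

Start at the far end of this drawing, with an unsubstituted phenyl ring bonded directly to another benzene ring. Ortho to that link, at C4, the benzene ring carries the methylene C3, and C3 leads into N6. N6 also holds C5, a carbon of a pyrrolidine ring, and C7, the carbonyl carbon, which bears O2 and the methyl C1. The moving part is C7-N6. What happens here is a turn about the carbon-nitrogen bond in a tertiary amide. Picture the amide as a hinge, with O2 and C1 on the carbonyl side and C3 and C5 on the nitrogen side. The origin of both geometries and energies is OrbMol v2, a neural network potential.

The forecaster read C7-N6 as an amide bond with partial double-bond character, the nitrogen lone pair feeding into the carbonyl, and reasoned that rotation broke that overlap. At the transition state the nitrogen was taken to pyramidalise and the bond to relax toward a single bond, with a simple dialkyl acetamide in the gas phase as the reference. The substituents seemed to pull the barrier under that reference: with C3 beside the oxygen, the branched C5 was pressed against methyl C1, and the twist released that strain. The crowded nitrogen also looked ready to pyramidalise, which helped the saddle point further. Against this, the forecaster allowed that the ring amine hydrogen or the biaryl face might give the starting geometry a weak contact with the oxygen, deepening the minimum a little. Dispersion contacts from the ortho-phenyl benzyl group were thought to persist in both geometries and largely cancel. The forecast settled on a barrier a little under the simple case and a clear stretch of the axis at the transition state.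

Now for the calculation. The potential approximates ωB97M-V in def2-TZVPD. Geometry comes first, atom by atom. C3 and C5 trade places: C3 is on the side of O2 in the starting form, C5 in the final form. The torsion angle O2-C7-N6-C3 goes from about -5° in the starting form to 65° at the top of the barrier and to about 175° in the final form. The dihedral angle O2-C7-N6-C5 goes from about 170° in the starting form to -76° at the top of the barrier and to about -10° in the final form. At the top of the barrier C3 and C5 straddle the carbonyl plane and lean toward O2. C7-N6 goes from 1.37 Å in the starting form to 1.44 Å at the top of the barrier and to 1.37 Å in the final form. For the axis at the saddle point the guess came to 1.45 Å, 0.01 Å too long. In the starting form the sum of the three bond angles at N6 is 360°, at the top of the barrier about 345°, in the final form 360°. C7-C1 is 1.51 Å in the starting form, 1.50 Å at the top of the barrier and 1.51 Å in the final form. The neighbours are worth tracking too. A turn about N6-C3 comes with the motion. The torsion C7-N6-C3-C4 passes from about -125° through -68° at the top of the barrier to about -125°. The group joined through N6-C5 turns as well.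

The zero is the starting form, in gas-phase electronic energy, unless said otherwise. The computation finds a barrier of 20.1 kcal/mol in electronic energy. The path began from a single initial conformer. The guess for the barrier in electronic energy, 16.0 kcal/mol, ended up 4.1 kcal/mol too low. Thermal terms then give 19.5 kcal/mol as the free energy of activation at 298 K (low modes treated after Grimme). The end lies at -0.9 kcal/mol in electronic energy against the start, which counts as level. In free energy at 298 K, the end minus the start is -0.1 kcal/mol. One last line for the notes. Just one of the two ways over the top was calculated.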